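Read as drawn, the reaction `CC(C)O[C:7]1=[C:8](C(F)(F)F)[N:2](C)[C:4](=[O:9])[C:3]1=O>>CC(C)O[C:7](/[C:8](C(F)(F)F)=[N:2]/C)=[C:3]=O.[C-:4]#[O+:9]` starts from a five-membered ring in which three atoms carry a substituent and two carry a carbonyl oxygen. The isopropoxy group sits on C7, the trifluoromethyl group on C8 and the methyl group on N2. C4 bears O9 as its carbonyl oxygen, and C3 bears a carbonyl oxygen of its own. The two carbonyl carbons are neighbours in the ring, joined by C4-C3, and C4 is also bonded to N2. C7 and C8 are joined by the double bond of the ring, and C7 is linked on its other side to C3.

The step drawn here, read from left to right, is a loss of carbon monoxide from a pyrrole-2,3-dione to an imidoylketene.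

Two bonds break, N2-C4 and C4-C3, and these are the two ring bonds that hold C4. None of the bonds on the right joins a pair of atoms that are unbonded on the left. C4 leaves with O9 and with nothing else. C4-O9 is a double bond on the left and stands as the triple bond of carbon monoxide on the right, drawn with a formal negative charge on C4 and a formal positive charge on O9. The ring is open once C4 has gone, and the four atoms left behind form the chain N2, C8, C7, C3. N2-C8 rises to a double bond, and C7-C8 drops to a single bond. C3-C7 rises to a double bond. On the left this chain has its double bond at C7-C8. On the right it has double bonds at N2-C8 and C3-C7, with the single bond C7-C8 between them. C3 keeps its oxygen and stands as the central carbon of the ketene. C7 keeps the isopropoxy group and stands as the ketene carbon that carries the rest of the chain. C8 keeps the trifluoromethyl group as the imine carbon, and N2 keeps the methyl group as the imine nitrogen. One molecule on the left gives two on the right, the imidoylketene `C/N=C(/C(=C=O)OC(C)C)C(F)(F)F` and carbon monoxide `[C-]#[O+]`.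

At B3LYP-D3(BJ)/def2-SVP in the gas phase: electronic energies, counted from the minimum at the reactant end of the path; a bond's progress is the share made of its change in Wiberg bond order between the path's two ends. The step has a barrier of 52.7 kcal/mol and a reaction energy of +45.9 kcal/mol. At the saddle point N2-C4 measures 2.20 Å (bond order 0.25) and C4-C3 measures 2.34 Å (bond order 0.20). 79%: so far, on the mean, the two breaking bonds have come at the saddle point; over 182 steps of the class, computed alike, the median is 74%, and the middle eight tenths run from 71% to 77%: this step lies over the upper end of that span. Up to a reaction energy of +37.8 kcal/mol, their median, these steps make up the less uphill half, with saddle points at a median of 73%; the other half at 75%: in this class the bonds have come less far at the saddle points of the less uphill steps; this step is of the more uphill half. Three classes, computed alike and ordered by their median reaction energies, each with that median and, behind it, the median of how far the bonds have come at its saddle points: 69 steps of the kind a 1,3-dipolar cycloaddition of a nitrile ylide to an alkyne: -89.7 kcal/mol, 17%; 450 steps of the kind a 1,3-dipolar cycloaddition of a sulfine (a thiocarbonyl oxide) to an alkene: -32.0 kcal/mol, 37%; this step's own class, 182 steps: +37.8 kcal/mol, 74%. A next step of this step's class has 3 points to allow for around the class's median: eight of ten or more of its steps keep within that; less far the less uphill that next step is. With the geometries unchanged, a better level, ωB97M-V/def2-TZVP, gives this step a reaction energy of +37.1 kcal/mol. At ωB97M-V/def2-TZVP the median reaction energy for this step's class would be about +29 kcal/mol in place of +37.8 kcal/mol. At ωB97M-V/def2-TZVP the median reaction energy for the 1,3-dipolar cycloaddition of a sulfine to an alkene would be about -28 kcal/mol in place of -32.0 kcal/mol.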